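`C[C:4](=[O:5])[N-:1][N+:6]#[C:7]c1cccc(F)c1`

A methyl group sits on C4, next to the carbonyl oxygen O5, and a meta-fluorophenyl group sits on C7: `C[C:4](=[O:5])[N-:1][N+:6]#[C:7]c1cccc(F)c1>>C[c:4]1[o:5][c:7](-c2cccc(F)c2)[n:6][n:1]1`. As drawn, from left to right, this step is a ring closure of an N-acyl nitrile imine to a 1,3,4-oxadiazole.

What are the two molecules? On the left stands an open chain. Its acetyl group, with C4 double-bonded to O5, is joined through C4 to N1, which bears a formal negative charge. N1 is bonded to N6, which bears a formal positive charge, and N6 is triple-bonded to C7. On the right stands a neutral molecule built on a five-membered ring of one oxygen, two nitrogens and two carbons.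

Which bonds are new on the product side, and which are gone? The new bond is C7-O5, and it closes the ring. O5 now has two ring neighbours, C4 and C7. No bond breaks in the drawing.

What becomes of the multiple bonds? Written with alternating single and double bonds, the ring has C4-O5 as a single bond, where the left side has a double bond. N1-C4 rises to a double bond. C7-N6 is triple on the left and double on the right.

Only the level of the energy changes: the geometries are those of B3LYP-D3(BJ)/def2-SVP; all energies are electronic energies in the gas phase; each reaction energy is taken between the reactant and the product, each at its lowest located minimum. This step's reaction energy is -32.6 kcal/mol at B3LYP/def2-SVP and -33.6 kcal/mol at B3LYP-D3(BJ)/def2-SVP: a shift of -1.0 kcal/mol. Over 134 counted steps of this class, the shift has its median at -0.9 kcal/mol; -1.0 kcal/mol to -0.5 kcal/mol holds eight of ten; among those counted, this step lies at the lower end of that span. For a further step of this class, the reaction energy at B3LYP-D3(BJ)/def2-SVP is estimated as the one at B3LYP/def2-SVP less 0.9 kcal/mol, usually to within 0.4 kcal/mol, as far as that span reaches from the median; that margin is on the change of level alone. For this step the rule yields -32.6 kcal/mol less 0.9 kcal/mol, that is -33.5 kcal/mol, against -33.6 kcal/mol at B3LYP-D3(BJ)/def2-SVP; the difference, 0.1 kcal/mol, is inside the margin.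

How often such an estimate holds was counted on some computed cases of the class; for further cases it may hold less often.

This step's reaction energy is better taken from ωB97M-V/def2-TZVP, which on the same geometries gives -42.6 kcal/mol.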